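`C1C[N+:8]([O-:3])=[CH:6]C1.c1ccc(C[C:7]#[CH:5])nc1`

The nitrone `[O-:3][N+:8]1=[CH:6]CCC1` is the same in both reactions, and its reacting ends are the carbon C6, which carries one hydrogen, and the oxygen O3, which is bonded to N8. Its partner is a terminal alkyne with C5 as the terminal carbon and C7 as the internal one. In `[CH:5]#[C:7]Cc1ccccn1` C7 bears a methylene group that carries the 2-pyridyl ring, while in `[CH:5]#[C:7]CCC(=O)OC` C7 bears a methylene group that carries the (methoxycarbonyl)methyl group, with its ester group at the end of the chain. The varied group therefore stands on the methylene carbon bonded to C7. It sits on no reacting atom and on no atom that gains or loses a bond. For the 2-pyridyl member the reaction as drawn is `C1C[N+:8]([O-:3])=[CH:6]C1.c1ccc(C[C:7]#[CH:5])nc1>>c1ccc(C[C:7]2=[CH:5][C@@H:6]3CCC[N:8]3[O:3]2)nc1`. C6-C5 forms and O3-C7 forms, and the five atoms C5, C6, N8, O3 and C7 make up the new ring. C6-N8 drops to a single bond, and C5-C7 drops from a triple to a double bond.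

How strongly should a group in this position reach the reacting carbon? The forecaster reasoned that a saturated carbon would separate either group from the triple bond. It expected weak inductive withdrawal through the saturated carbons to be the only electronic influence on C7. The forecaster reasoned that the pyridyl ring would pull a little harder on C7 because of a position one carbon closer than the ester carbonyl. The forecaster assumed that both flexible chains could stay clear of the approaching nitrone. The forecaster judged that any residual tilt would favour the 2-pyridyl member too weakly to call. The forecaster concluded that the two barriers would be about the same.

The level is ωB97M-V/def2-TZVP//B3LYP-D3(BJ)/def2-SVP in the gas phase, the energies are given in electronic energy and a barrier is counted from the separated molecules, unless something else is named. The blind forecast that the two barriers would come out about the same does not hold: the barrier in electronic energy above the separated molecules at ωB97M-V/def2-TZVP//B3LYP-D3(BJ)/def2-SVP in the gas phase for the (methoxycarbonyl)methyl member, 10.4 kcal/mol, is lower than that for the 2-pyridyl member, 12.0 kcal/mol. Between the two members, the barrier in electronic energy above the separated molecules at ωB97M-V/def2-TZVP//B3LYP-D3(BJ)/def2-SVP in the gas phase of the 2-pyridyl member lies 1.6 kcal/mol above that of the (methoxycarbonyl)methyl member. As for the size of that gap, the blind forecast of 0.5 kcal/mol for the gap between the two barriers in electronic energy above the separated molecules at ωB97M-V/def2-TZVP//B3LYP-D3(BJ)/def2-SVP in the gas phase came out 1.1 kcal/mol too small.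

The transition states come next, and the bond orders are of Wiberg's kind, in the IAO basis and the charges are IAO charges, at B3LYP-D3(BJ)/def2-SVP. The new bond at C7 is O3-C7, and its companion is C6-C5. How long are these two bonds at the saddle point, and what charge sits on their four atoms? The two members are about the same in the C6-C5 distance, the O3-C7 distance, the charge on C6, the charge on O3, the charge on C5 and the charge on C7, all at the transition state. On the position of the saddle point along the path, the transition state is early in both members. The step ends in the bicyclic products, where the reaction energy in electronic energy between the separate, relaxed molecules of the two sides at ωB97M-V/def2-TZVP//B3LYP-D3(BJ)/def2-SVP in the gas phase for the (methoxycarbonyl)methyl member, -52.6 kcal/mol, is lower than that for the 2-pyridyl member, -51.3 kcal/mol. Finally, for the geometries' own method, the barrier in electronic energy above the separated molecules at B3LYP-D3(BJ)/def2-SVP in the gas phase for the 2-pyridyl member, 6.5 kcal/mol, is higher than that for the (methoxycarbonyl)methyl member, 3.9 kcal/mol.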